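The methyl member: `C[C:7](=[O:4])[C:9](c1ccncc1)=[C:6]=[O:2].C[C:3]#[CH:8]>>C[c:7]1[o:4][c:3](C)[cH:8][c:6](=[O:2])[c:9]1-c1ccncc1`. The methoxy member: `C[C:7](=[O:4])[C:9](c1ccncc1)=[C:6]=[O:2].CO[C:3]#[CH:8]>>CO[c:3]1[o:4][c:7](C)[c:9](-c2ccncc2)[c:6](=[O:2])[cH:8]1`. Read from left to right, both reactions drawn here are of one class: each is a [4+2] cycloaddition of an alpha-oxoketene with an alkyne to a 4H-pyran-4-one.

The methyl member and the methoxy member start from one and the same alpha-oxoketene. Its ketene unit runs from C9 through C6 to O2. C9 also carries a pyridine ring, bound through the ring carbon opposite the nitrogen, and an acetyl group attached through C7, whose carbonyl oxygen is O4. The other molecule in each member is a terminal alkyne, with the triple bond between C3 and C8 and a hydrogen on C8. Two bonds form in both reactions: O4-C3, which joins the acetyl oxygen to the inner alkyne carbon, and C6-C8, which joins the central ketene carbon to the terminal alkyne carbon. No bond breaks outright in either member. O4-C7 drops to a single bond, C7-C9 rises to a double bond, C9-C6 drops to a single bond, and C3-C8 drops to a double bond. The one group that is changed stands on C3: a methyl group in the methyl member, and in the methoxy member a methoxy group bound through its oxygen. C3 is itself a reacting atom, taking on the new bond to O4, and it is next to C8, which takes on the other new bond. Each product has a six-membered ring of five carbons and one oxygen. Going round the ring from O4, one meets C3 with the varied group, C8 with its hydrogen, C6 as a carbonyl carbon bearing O2, C9 with the pyridine ring, and C7 with its methyl group.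

Electronic energy and the gas phase hold for every barrier here; one set of geometries, from B3LYP-D3(BJ)/def2-SVP, serves both levels; two barriers that lie 1.0 kcal/mol or less apart count as too close to call; the zero of both barriers is the separated molecules. At B3LYP/def2-SVP one finds a barrier of 20.5 kcal/mol for the methyl member and of 11.6 kcal/mol for the methoxy member; between the two lies a gap of 8.9 kcal/mol, the methoxy member being the lower. At B3LYP-D3(BJ)/def2-SVP, the methyl member has a barrier of 14.2 kcal/mol and the methoxy member one of 5.3 kcal/mol: the two lie 8.9 kcal/mol apart, and the methoxy member has the lower barrier. Set against B3LYP/def2-SVP, B3LYP-D3(BJ)/def2-SVP moves the methyl member's barrier by -6.3 kcal/mol and the methoxy member's by -6.3 kcal/mol: taken as the methoxy member's barrier less the methyl member's, the gap is -8.9 kcal/mol before the change and after, no move to the tenth. Across 299 counted pairs of 216 reactions in this class, 5.7 kcal/mol is the median size of a barrier's move and 0.3 kcal/mol that of a gap's; eight of ten gaps move by 0.6 kcal/mol or less; of the 177 pairs whose gap is called at B3LYP/def2-SVP, the order is kept at B3LYP-D3(BJ)/def2-SVP by 172, turned round by none and too close to call for 5; this pair is among those counted. When a further pair of the class is taken up, the gap at B3LYP/def2-SVP carries over to B3LYP-D3(BJ)/def2-SVP as it is, within 0.6 kcal/mol in eight cases of ten; the barriers themselves move at least twice as far: 5.7 kcal/mol in the median against 0.3 kcal/mol; how true either level is lies outside these numbers. Worked on this pair: a move of 0.0 kcal/mol, within the 0.6 kcal/mol that eight of ten keep; the order of the two holds, with the methoxy member the lower at B3LYP/def2-SVP as at B3LYP-D3(BJ)/def2-SVP.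

How often such an estimate holds was counted on some computed cases of the class; for further cases it may hold less often.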